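`C[C@:3]12[CH:9]=[CH:11][C@H:1]([CH2:5][CH2:10]1)[C:2]([N+](=O)[O-])=[C:7]2C(F)(F)F>>C[c:3]1[cH:9][cH:11][cH:1][c:2]([N+](=O)[O-])[c:7]1C(F)(F)F.[CH2:5]=[CH2:10]`

`O=[N+]([O-])[C:2]1=[C:7](C(F)(F)F)[C@@:3]2(Cl)[CH:9]=[CH:11][C@@H:1]1[CH2:5][CH2:10]2>>O=[N+]([O-])[c:2]1[cH:1][cH:11][cH:9][c:3](Cl)[c:7]1C(F)(F)F.[CH2:5]=[CH2:10]`

One class holds both reactions shown: taken from left to right as drawn, either one is a retro-Diels-Alder loss of an alkene from a bicyclooctadiene to an arene.

Same in both, the methyl member and the chloro member: the left-hand side is one bicyclic molecule with C1 and C3 as its bridgeheads. Three bridges join those two atoms: C9 and C11, doubly bonded to each other; C2 and C7, also doubly bonded, with a nitro group on C2 and a trifluoromethyl group on C7; and the saturated pair C5 and C10, with C5 on C1 and C10 on C3. The right-hand side is two molecules: a substituted arene and ethene.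

Gone on the right: C3-C10 and C1-C5, the two bonds that tie the C5 and C10 bridge to the bridgeheads. New on the right: C5-C10 rises to a double bond, and that pair is the ethene. The other six carbons, C3, C9, C11, C1, C2 and C7, make up the six-membered ring of the arene. C3-C9, C3-C7, C11-C1 and C1-C2 gain double-bond character there, while C9-C11 and C2-C7, drawn double on the left, are arene ring bonds on the right.

The one changed group is the one on C3: a methyl group in the methyl member, a chloro group in the chloro member. On the left it sits directly on a bridgehead, an atom whose bond to C10 breaks. On the right it sits on the same atom, now a ring carbon, with C7 next to it. C1, the bridgehead of the other broken bond, stands opposite C3 in the arene ring, three bonds away.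

Right-hand side less left-hand side, taken between the separate, relaxed molecules of the two sides: that is either member's reaction energy; reaction energies are ranked with their signs, the more negative being the lower, and not ranked at 1.0 kcal/mol or less apart; neither the kind of energy nor the medium changes: each number is an electronic reaction energy in the gas phase; the structures of reactants and products were optimised once, at B3LYP-D3(BJ)/def2-SVP, and both levels use them.

Taken at B3LYP-D3(BJ)/def2-SVP, the reaction energy is 1.8 kcal/mol in the methyl member's case and 3.7 kcal/mol in the chloro member's: a difference of 1.9 kcal/mol, and the methyl member lies lower.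

At B3LYP-D3(BJ)/def2-TZVP, -4.7 kcal/mol is computed as the reaction energy of the methyl member, -2.7 kcal/mol as that of the chloro member; the methyl member's reaction energy is the lower of the two, by 2.0 kcal/mol.

Subtracting the methyl member's reaction energy from the chloro member's gives the energy of a formal exchange: the chloro member's reaction forwards, the methyl member's backwards.

From B3LYP-D3(BJ)/def2-SVP to B3LYP-D3(BJ)/def2-TZVP, -6.5 kcal/mol is the shift of the methyl member's reaction energy and -6.4 kcal/mol that of the chloro member's: the difference goes from +1.9 kcal/mol to +2.0 kcal/mol, a change of 0.1 kcal/mol.

For 130 counted pairs from 110 reactions of the class, a reaction energy shifts by 6.1 kcal/mol in the median, a difference by 0.3 kcal/mol (sizes only); eight in ten differences change by 0.8 kcal/mol at most; for the 70 pairs that can be ranked at B3LYP-D3(BJ)/def2-SVP, the ranking at B3LYP-D3(BJ)/def2-TZVP is the same in 58, reversed in none and too close to call in 12; this pair was itself counted for the class.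

Looking ahead to the next pair of this class, the difference at B3LYP-D3(BJ)/def2-SVP serves as the estimate at B3LYP-D3(BJ)/def2-TZVP, to within 0.8 kcal/mol eight times out of ten; the lower member stays the lower in 58 of 70 pairs that can be ranked; one reaction energy alone shifts by 6.1 kcal/mol in the median, at least double the 0.3 kcal/mol of a difference; the counts compare one setting with the other and give no verdict on either level.

This pair's own difference changes by 0.1 kcal/mol between the two settings, within the rule's 0.8 kcal/mol; at B3LYP-D3(BJ)/def2-SVP as at B3LYP-D3(BJ)/def2-TZVP, the lower reaction energy belongs to the methyl member.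

How often such an estimate holds was counted on some computed cases of the class; for further cases it may hold less often.

B3LYP-D3(BJ)/def2-TZVP puts the reaction energies too low: on the same geometries ωB97M-V/def2-TZVP gives +5.2 kcal/mol for the methyl member and +7.5 kcal/mol for the chloro member. In electronic energy each step is therefore uphill, not downhill.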